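What bonds change in the step `C[C:1]1=[CH:3][CH:6]=[CH:9]C1.FC(F)(F)[CH:8]=[O:7]>>C[C@@:1]12C[C@@H:9]([CH:6]=[CH:3]1)[O:7][C@@H:8]2C(F)(F)F`, what barrier does it have in two kinds of calculation, and what is to be allowed for on a next step of its class?

In the diene, C1 carries a methyl group and is bonded to the methylene carbon of the ring, which links it to C9; C3, C6 and C9 each carry one hydrogen. This molecule is a five-membered carbon ring with double bonds C1-C3 and C6-C9, joined by the single bond C3-C6. In the partner, the aldehyde carbon C8 carries one hydrogen and a trifluoromethyl group and is doubly bonded to O7.

The step drawn here, read from left to right, is a hetero-Diels-Alder reaction of a diene with a heterodienophile.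

The ends of the diene unit are C1 and C9, and the ends of the heterodienophile are C8 and O7. Two bonds form: C1-C8 joins the carbon bearing the methyl group to the carbon bearing the trifluoromethyl group, and C9-O7 joins the ring carbon bearing a hydrogen to the oxygen. C1-C3 drops to a single bond, C6-C9 drops to a single bond, and C8-O7 drops to a single bond. C3-C6 rises to a double bond. At the saddle point C1, C3, C6, C9, O7 and C8 form a ring of six atoms, and the transition state is exo.

The product is bridged: C1 and C9 are linked by the methylene carbon, by C3 and C6, and by C8 and O7. C1 now has four carbon neighbours, C8 bears a hydrogen, the trifluoromethyl group and O7, and O7 is an ether oxygen between C8 and C9.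

Barriers from the separated molecules, in electronic energy, in the gas phase, on geometries optimised at B3LYP-D3(BJ)/def2-SVP. At B3LYP/def2-SVP this step's barrier is 16.6 kcal/mol, at B3LYP-D3(BJ)/def2-SVP 8.6 kcal/mol: a move by -8.0 kcal/mol. For that change the class's median is -7.2 kcal/mol over 638 steps computed alike; eight of ten lie between -8.9 kcal/mol and -6.0 kcal/mol; this step lies inside that span. Add the class's median to a barrier at B3LYP/def2-SVP: in eight of ten or more of these steps the sum lay within 1.7 kcal/mol of the barrier at B3LYP-D3(BJ)/def2-SVP; on a next step of the class allow for as much. Held against this step: the sum, 9.4 kcal/mol, lies 0.8 kcal/mol from the barrier at B3LYP-D3(BJ)/def2-SVP, 8.6 kcal/mol: inside the allowance.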